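I start with the drawn structure, `N[c:2]1[cH:7]o[cH:8][c:3]1N`. It is a five-membered ring with one oxygen. C2 and C3 sit next to each other, and each carries an amino group. C7 and C8 are the two ring carbons bonded to the oxygen, and each carries one hydrogen. C7 is bonded to C2. C8 is bonded to C3.

Now the product, `N[C:2]1=[C:3](N)[C@@H:8]2O[C@@H:7]21`. C7 and C8 are joined to each other. C8-C7 forms, and that is the only new bond as drawn. The oxygen still bridges C7 and C8, so a three-membered ring appears. C2, C3, C8 and C7 now make a four-membered ring. The two rings share the new bond. Inside the four-membered ring the amino groups stay where they were, on C2 and C3. C3-C2 rises to a double bond. C3-C8 drops to a single bond. C2-C7 drops to a single bond. No bond breaks as drawn.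

I write the whole step once: `N[c:2]1[cH:7]o[cH:8][c:3]1N>>N[C:2]1=[C:3](N)[C@@H:8]2O[C@@H:7]21`.

The saddle point and the minima on both sides were optimised at B3LYP-D3(BJ)/def2-SVP. Every other level is a single point on those structures. Before any energy I fix the convention: what follows is electronic energy at B3LYP-D3(BJ)/def2-SVP in the gas phase wherever nothing else is named, with each barrier counted from the minimum at the reactant end of the path.

What is open? How high is the barrier for closing C8-C7 across the ring? What does each of the other levels give for it? How far is the product from the starting ring in energy? By how much does each other level differ from the geometry's own?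

I take the barrier at all three levels: with the saddle point and the minima on both sides kept as optimised at B3LYP-D3(BJ)/def2-SVP, the barrier in electronic energy above the minimum at the reactant end of the path in the gas phase comes to 96.5 kcal/mol at B3LYP-D3(BJ)/def2-SVP, 96.1 kcal/mol at M06-2X/def2-TZVP and 94.6 kcal/mol at ωB97M-V/def2-TZVP.

Next I take the reaction energies, one level per sentence. The geometry's own level yields a reaction energy in electronic energy between the minima at the two ends of the path at B3LYP-D3(BJ)/def2-SVP in the gas phase that comes to 62.5 kcal/mol. The single points bring a reaction energy in electronic energy between the minima at the two ends of the path at M06-2X/def2-TZVP//B3LYP-D3(BJ)/def2-SVP in the gas phase that comes to 57.1 kcal/mol. The remaining level has a reaction energy in electronic energy between the minima at the two ends of the path at ωB97M-V/def2-TZVP//B3LYP-D3(BJ)/def2-SVP in the gas phase that comes to 56.5 kcal/mol.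

Now the shifts of the barrier, in the same order of levels. As computed, going from B3LYP-D3(BJ)/def2-SVP to M06-2X/def2-TZVP//B3LYP-D3(BJ)/def2-SVP, in electronic energy in the gas phase, moves the barrier, counted from the minimum at the reactant end of the path, by 0.4 kcal/mol, which counts as about the same. For the remaining level, going from B3LYP-D3(BJ)/def2-SVP to ωB97M-V/def2-TZVP//B3LYP-D3(BJ)/def2-SVP, in electronic energy in the gas phase, lowers the barrier, counted from the minimum at the reactant end of the path, by 2.0 kcal/mol.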